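In the reactant `C[C:1](=[S:8])[O:2][c:4]1cccc(-c2ncco2)c1`, a methyl group stands on C1, C1 carries S8 by a double bond and O2 by a single bond, and O2 joins C1 to C4, a carbon of a benzene ring. S8 is bonded to C1 alone and stands three bonds from C4 along the chain through C1 and O2. The two ring carbons next to C4 each bear a hydrogen. The position meta to C4 carries an oxazole ring, a five-membered ring with one nitrogen and one oxygen, attached through the carbon that lies between those two heteroatoms. Neither molecule carries a formal charge. The reaction as drawn is `C[C:1](=[S:8])[O:2][c:4]1cccc(-c2ncco2)c1>>C[C:1]([S:8][c:4]1cccc(-c2ncco2)c1)=[O:2]`. As drawn, from left to right, this step is a 1,3 shift of an aryl group from oxygen to sulfur in O-aryl thiono compounds. The step breaks C4-O2 and forms C4-S8. O2-C1 rises to a double bond, and C1-S8 drops to a single bond. The product `C[C:1](=[O:2])[S:8][c:4]1cccc(-c2ncco2)c1` is a thioester: S8 now links C1 to the ring carbon C4, and O2 is the carbonyl oxygen on C1. Electronic energies in the gas phase, barriers from the reactant at its lowest located minimum; both levels on geometries from B3LYP-D3(BJ)/def2-SVP. From B3LYP/def2-SVP to B3LYP-D3(BJ)/def2-SVP this step's barrier goes from 42.3 kcal/mol to 41.8 kcal/mol: by -0.5 kcal/mol. In its class 253 steps are computed alike, median move -0.2 kcal/mol; the middle eight tenths reach from -0.5 kcal/mol to +0.3 kcal/mol: this step lies at the lower edge of that span. The class's median move is small, -0.2 kcal/mol, so it is the allowance that counts; what carries over to a next step computed alike is the barrier at B3LYP/def2-SVP plus the class's median, with an allowance of 0.5 kcal/mol, as an estimate of the barrier at B3LYP-D3(BJ)/def2-SVP: among the steps counted the allowance covered eight of ten or more. If nothing is added, this step's barrier at B3LYP/def2-SVP is 0.5 kcal/mol off the one at B3LYP-D3(BJ)/def2-SVP; the sum with the median, 42.1 kcal/mol, is 0.3 kcal/mol off, within the allowance. This step is itself among the 253 steps counted.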